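In `c1cc([N+:6]([CH-:8][CH:5]=[CH2:4])=[CH2:7])co1>>c1cc([N:6]2[CH:8]=[CH:5][CH2:4][CH2:7]2)co1`, the group on N6 is a furan ring, attached through a ring carbon that stands one carbon away from the ring oxygen. N6 bears this ring on both sides of the arrow. The atoms that react form a chain of five: C7, N6, C8, C5, C4. In the reactant, C7 is a methylene end doubly bonded to N6, and N6 carries the formal positive charge. C8 carries the formal negative charge and one hydrogen, and it stands between N6 and C5. C5 bears one hydrogen and is doubly bonded to C4, the other methylene end, so a vinyl group sits on C8. Apart from the furan ring on N6, the only substituents on this chain are hydrogens. The step drawn here, read from left to right, is a 1,5-electrocyclisation of a C-vinyl azomethine ylide.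

The two ends of the chain, C7 and C4, are the atoms that join: the C7-C4 bond forms. As drawn, no bond breaks and no hydrogen moves, so reactant and product are isomers. The other three changes are changes of bond order. N6-C7 drops to a single bond, C5-C4 drops to a single bond, and C8-C5 rises to a double bond. C7 and C4 each begin as a doubly bonded carbon with two hydrogens, and each keeps both hydrogens in the product, where the two carbons are saturated methylene groups joined to each other. C7 stays bonded to N6 and C4 stays bonded to C5. The formal charges on N6 and C8 are gone in the product. N6 there has three single bonds, to the furan ring, to C7 and to C8, and it is neutral. The new ring of the product is five-membered, made of one nitrogen and four carbons. The product is a dihydropyrrole that carries the furan ring on its nitrogen. Its one ring double bond joins C8 and C5, with C8 bonded directly to N6. The furan ring is drawn identically in reactant and product.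

Counted from the minimum at the reactant end of the path, the energies are electronic, at B3LYP-D3(BJ)/def2-SVP in the gas phase; how far a bond has come is measured by the share made of its change in Wiberg bond order from end to end of the path. 8.5 kcal/mol is the barrier, -42.1 kcal/mol the reaction energy. The saddle point has C7-C4 at 2.49 Å (bond order 0.44). 31%: so far the forming bond has come at the saddle point; over 95 steps of the class, computed alike, the median is 31%, and the middle eight tenths run from 30% to 33%: this step lies at that median. Of these steps the half with a reaction energy of -40.9 kcal/mol or under has its saddle points at a median of 31%, the other half at 32%: within a point of each other: in this class the two halves do not part; this step is of the more downhill half. Its class beside two others computed alike, in the order of their median reaction energies; each gives that median and the median of how far the bonds have come at the saddle points: this step's class, 95 steps: -40.9 kcal/mol, 31%; a 1,3-dipolar cycloaddition of a sulfine (a thiocarbonyl oxide) to an alkene, 450 steps: -32.0 kcal/mol, 37%; a [1,5]-sigmatropic hydrogen shift, 624 steps: -1.7 kcal/mol, 49%. A next step of this step's class has 2 points to allow for around the class's median: eight of ten or more of its steps keep within that. At the more reliable ωB97M-V/def2-TZVP the median reaction energy for the 1,3-dipolar cycloaddition of a sulfine to an alkene would be about -28 kcal/mol in place of -32.0 kcal/mol.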